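In `c1cc([CH:3]=[CH2:10])cs1.Clc1ccc([C:8](=[O:6])[O:2][OH:4])cc1>>c1cc([C@@H:3]2[CH2:10][O:4]2)cs1.Clc1ccc([C:8]([OH:6])=[O:2])cc1` the bonds to make are C10-O4, C3-O4 and H4-O6, and the bonds to break are O4-H4 and O4-O2.

The step drawn here, read from left to right, is an epoxidation of an alkene by a peracid (the Prilezhaev reaction).

Left side first. The alkene is `[CH2:10]=[CH:3]c1ccsc1`: a thiophene, a five-membered ring with one sulfur, and a vinyl group on a ring carbon with one ring carbon between it and that sulfur. In the vinyl group, C3 is the carbon on the ring and bears one hydrogen, C10 is the methylene end with two hydrogens, and C10-C3 is the double bond. The peracid is `[O:6]=[C:8]([O:2][OH:4])c1ccc(Cl)cc1`: a benzene ring with chlorine para to the peracid group. In that group C8 stands on the ring, double-bonded to O6 and single-bonded to O2; O2 carries O4, and O4 carries H4.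

Now the right side. The epoxide `c1cc([C@@H:3]2[CH2:10][O:4]2)cs1` is an oxirane, a three-membered ring of two carbons and one oxygen, with the thiophene ring on one of those carbons. O4 is the ring oxygen, bonded to both C3 and C10, and C10-C3 drops to a single bond. C3 is a stereocentre, with hydrogen, the thiophene ring, C10 and O4 around it, and the drawing gives one configuration. The other product is `[O:2]=[C:8]([OH:6])c1ccc(Cl)cc1`, a benzoic acid with chlorine para to the acid group. O4 passes from O2 to the two alkene carbons, and H4 passes from O4 to O6. O2-C8 rises to a double bond, and C8-O6 drops to a single bond.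

Only the level of the energy changes: the geometries are those of B3LYP-D3(BJ)/def2-SVP; the energies are electronic, in the gas phase; a reaction energy is the difference between the separate, relaxed molecules of the two sides. This step's reaction energy is -45.8 kcal/mol at B3LYP-D3(BJ)/def2-SVP and -43.2 kcal/mol at B3LYP-D3(BJ)/def2-TZVP; the shift is +2.6 kcal/mol. Among the 503 steps counted for this class, the shift has a median of +2.8 kcal/mol, eight of ten from +2.3 kcal/mol to +3.4 kcal/mol; this step, one of those counted, lies inside that span. On a further step of the class, the class's rule gives its reaction energy at B3LYP-D3(BJ)/def2-TZVP as the one at B3LYP-D3(BJ)/def2-SVP plus 2.8 kcal/mol, with a margin of 0.6 kcal/mol (how far the span above reaches from its median); the margin tells how well the one level can stand in for the other in this class, not how accurate either is. Worked on this step, -45.8 kcal/mol plus 2.8 kcal/mol makes -43.0 kcal/mol; at B3LYP-D3(BJ)/def2-TZVP the calculation gives -43.2 kcal/mol, 0.2 kcal/mol away, inside the margin.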